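The structures as drawn put a cyanomethyl group on one reacting carbon and an ethyl group and a cyclopropyl group on the other: `N#CC[C:2]#[N+:5][S-:3].CC[C:7](C1CC1)=[O:6]>>CC[C@@:7]1(C2CC2)[S:3][N:5]=[C:2](CC#N)[O:6]1`. As drawn, from left to right, this step is a 1,3-dipolar cycloaddition of a nitrile sulfide to a carbonyl group. The nitrile sulfide `N#CC[C:2]#[N+:5][S-:3]` ends in a chain of three atoms: C2, N5 and S3. A triple bond joins C2 to N5, N5 carries the formal positive charge, and the terminal S3 carries the formal negative charge. On its other side C2 bears a methylene group, and that methylene group carries a cyano group, whose own triple bond is absent from the bonds that change. The ketone `CC[C:7](=[O:6])C1CC1` has its carbonyl group at C7 and O6. C7 bears the ethyl group and the cyclopropyl group, with the three-membered ring attached directly to the carbonyl carbon, and O6 is bonded to C7 alone. Two bonds form between the molecules. C2-O6 joins the carbon end of the nitrile sulfide to the carbonyl oxygen, and S3-C7 joins its sulfur end to the carbonyl carbon. Within the molecules, C2-N5 is drawn triple in the reactant and double in the product, and O6-C7 drops to a single bond. The product `CC[C@:7]1(C2CC2)[O:6][C:2](CC#N)=[N:5][S:3]1` holds a new five-membered ring of C7, S3, N5, C2 and O6, and it carries no formal charges. C2 now bears O6, N5 and the cyanomethyl group. C7 is now a stereocentre bearing O6, S3, the ethyl group and the cyclopropyl group. The geometries come from B3LYP-D3(BJ)/def2-SVP; the barriers, electronic energies in the gas phase, count from the separated molecules. Between B3LYP-D3(BJ)/def2-SVP and B3LYP-D3(BJ)/def2-TZVP this step's barrier moves by +2.9 kcal/mol: from 2.0 kcal/mol to 4.9 kcal/mol. Over 42 steps of the class, computed alike, that change has a median of +3.3 kcal/mol; its middle eight tenths run from +2.3 kcal/mol to +4.1 kcal/mol: this step lies inside that span. What to allow for on a next step of this class computed alike: 1.0 kcal/mol around the barrier at B3LYP-D3(BJ)/def2-SVP with the class's median added, as in eight of ten or more of these steps. On this step itself 2.0 kcal/mol with the median added gives 5.3 kcal/mol, 0.4 kcal/mol from the 4.9 kcal/mol at B3LYP-D3(BJ)/def2-TZVP: within that allowance; taken as it is, the barrier at B3LYP-D3(BJ)/def2-SVP misses that at B3LYP-D3(BJ)/def2-TZVP by 2.9 kcal/mol; this step is one of the 42 steps counted.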